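`C[C@@:4]1(C(F)(F)F)[CH2:7][O:2][C:6]1=O`

The bonds that have to break are C4-C6 and C7-O2, in the reaction `C[C@@:4]1(C(F)(F)F)[CH2:7][O:2][C:6]1=O>>C[C:4](C(F)(F)F)=[CH2:7].O=[C:6]=[O:2]`. As drawn, from left to right, this step is a loss of carbon dioxide from a beta-lactone ([2+2] cycloreversion to an alkene). The reactant is a four-membered ring of three carbons and one oxygen: C4 is joined to C7, C7 to O2, O2 to C6, and C6 back to C4. C6 is the carbonyl carbon of the lactone and carries an unlabelled oxygen outside the ring. C4 bears a methyl group and a trifluoromethyl group and is the one stereocentre in the drawing. C7 is a methylene carbon with two hydrogens. In the step, C4-C6 breaks and C7-O2 breaks, and the ring comes apart into two separate molecules. One is an alkene with both substituents on C4 and a terminal methylene at C7; it has no stereocentre. Here C4-C7 rises to a double bond. The other is carbon dioxide, with C6 at its centre between O2 and the former carbonyl oxygen. Here O2-C6 rises to a double bond. Each of these two double bonds stands between atoms that are neighbours in the ring of the reactant. Electronic energies in the gas phase are used throughout; reaction energies are differences between the separate, relaxed molecules of the two sides; the geometries come from B3LYP-D3(BJ)/def2-SVP and stay the same at both levels. The reaction energy of this step is -12.4 kcal/mol at B3LYP-D3(BJ)/def2-SVP, -18.9 kcal/mol at B3LYP-D3(BJ)/def2-TZVP: a shift of -6.5 kcal/mol. In this class, with 172 steps counted, the shift has a median of -6.0 kcal/mol, eight of ten from -6.7 kcal/mol to -5.1 kcal/mol; this step is among those counted and lies inside that span. With a further step of this class in hand, its reaction energy at B3LYP-D3(BJ)/def2-SVP less 6.0 kcal/mol stands for the one at B3LYP-D3(BJ)/def2-TZVP, give or take 0.9 kcal/mol, that span's farthest reach from its median; the margin is on the shift between the two levels alone, not on how accurate either level is. Worked on this step, -12.4 kcal/mol less 6.0 kcal/mol makes -18.4 kcal/mol; at B3LYP-D3(BJ)/def2-TZVP the calculation gives -18.9 kcal/mol, a gap of 0.5 kcal/mol, inside the margin.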